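`C[c:6]1[n:1][n:4][cH:11][n:3][n:10]1.[CH2:7]=[CH2:5]>>C[C@@:6]12[N:1]=[N:4][C@@H:11]([N:3]=[N:10]1)[CH2:5][CH2:7]2`

`C[c:6]1[n:1][n:4][cH:11][n:3][n:10]1.COC(=O)O[CH:7]=[CH2:5]>>COC(=O)O[C@@H:7]1[C@@:6]2(C)[N:1]=[N:4][C@H:11]([N:3]=[N:10]2)[CH2:5]1`

The two reactions shown share their class: either one, taken from left to right as drawn, is a Diels-Alder reaction of an azine with an alkene or allene.

Both reactions use the same ring on the left-hand side, a six-membered ring of four nitrogens and two carbons, with a methyl group on C6 and a hydrogen on C11. Its partner on the left is an alkene with the double bond C7-C5. In the hydrogen member that alkene is ethene, `[CH2:7]=[CH2:5]`. In the methoxycarbonyloxy member it is `[CH2:5]=[CH:7]OC(=O)OC`. The right-hand side of each reaction is a single molecule, a bicycle: C6 and C11 are the bridgeheads, joined by the two-carbon bridge C7-C5 and by two bridges of two nitrogens each. Two bonds form in both members, C6-C7 and C11-C5. C7-C5 drops to a single bond. The ring bonds C6-N1, C6-N10, N4-C11 and N3-C11 drop to single bonds, and N1-N4 and N10-N3 rise to double bonds. The one group changed is on C7: a hydrogen in the hydrogen member, a methoxycarbonyloxy group, bound through its oxygen, in the methoxycarbonyloxy member. On the left-hand side it stands on an alkene carbon; on the right-hand side it stands on C7 as a ring carbon, an atom of the new bond C6-C7.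

Reactants and products keep the structures optimised at B3LYP-D3(BJ)/def2-SVP, at whichever level their energy is computed; reaction energies are ranked with their signs, the more negative being the lower, and not ranked at 1.0 kcal/mol or less apart; what is compared throughout is the electronic reaction energy in the gas phase; right-hand side less left-hand side, taken between the separate, relaxed molecules of the two sides: that is either member's reaction energy.

At M06-2X/def2-TZVP the reaction energy of the hydrogen member is -26.1 kcal/mol and that of the methoxycarbonyloxy member -21.8 kcal/mol: a difference of 4.3 kcal/mol, and the hydrogen member lies lower.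

At ωB97M-V/def2-TZVP the hydrogen member shows a reaction energy of -27.8 kcal/mol, the methoxycarbonyloxy member one of -24.6 kcal/mol: a difference of 3.2 kcal/mol, and the hydrogen member lies lower.

The difference, the methoxycarbonyloxy member's reaction energy less the hydrogen member's, is what a formal exchange would cost or give: the methoxycarbonyloxy member's reaction forwards together with the hydrogen member's backwards.

The shifts from M06-2X/def2-TZVP to ωB97M-V/def2-TZVP are -1.7 kcal/mol (the hydrogen member) and -2.8 kcal/mol (the methoxycarbonyloxy member); with its sign, the difference is +4.3 kcal/mol before and +3.2 kcal/mol after the change, 1.1 kcal/mol apart.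

In this class, where 319 pairs of 277 reactions are counted, this change of level shifts a reaction energy by 2.9 kcal/mol and the difference within a pair by 0.3 kcal/mol, median sizes; in eight pairs out of ten the difference changes by at most 0.7 kcal/mol; ranking is possible at M06-2X/def2-TZVP for 234 pairs: at ωB97M-V/def2-TZVP the ranking comes out the same in 206, opposite in none, too close to call in 28; this pair was itself counted for the class.

In the case of one more pair from this class, take the difference at ωB97M-V/def2-TZVP to be its value at M06-2X/def2-TZVP: within 0.7 kcal/mol of that value eight times out of ten; the lower member stays the lower in 206 of 234 pairs that can be ranked; single reaction energies are shifted at least twice as much, 2.9 kcal/mol against 0.3 kcal/mol in the median; agreement between the two settings is counted; the accuracy of either level is a separate matter.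

In this pair the difference changes by 1.1 kcal/mol, outside the rule's 0.7 kcal/mol; the hydrogen member stays the lower member, at M06-2X/def2-TZVP and at ωB97M-V/def2-TZVP.

How often such an estimate holds was counted on some computed cases of the class; for further cases it may hold less often.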